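Start with the groups on the reacting atoms, as drawn in `C1CC1[NH2+:8][BH3-:1].C1CC([N:2]=[CH2:6])C1>>C1CC1[NH:8][BH2:1].C1CC([NH:2][CH3:6])C1`. As drawn, from left to right, this step is a transfer of two hydrogens from an amine borane to an imine.

On the left, the amine borane `[BH3-:1][NH2+:8]C1CC1` has a cyclopropyl ring on N8. N8 also carries H8, one further hydrogen and the boron B1, and the drawing puts a formal plus charge on N8 and a formal minus charge on B1. B1 holds H1 and two further hydrogens. The imine `[CH2:6]=[N:2]C1CCC1` has a cyclobutyl ring on N2, and the other end of its double bond, C6, is a methylene end with two hydrogens.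

On the right stand two neutral molecules. One is `[BH2:1][NH:8]C1CC1`: N8 bears the cyclopropyl ring, one hydrogen and B1, and B1 bears two hydrogens. The other is the amine `[CH3:6][NH:2]C1CCC1`: N2 bears the cyclobutyl ring, the former H8 and C6, and C6 is now a methyl group that includes H1.

Between the two nitrogens, H8-N8 breaks and H8-N2 forms. Between boron and carbon, B1-H1 breaks and H1-C6 forms. C6-N2 drops to a single bond.

Reaction energies are differences between the separate, relaxed molecules of the two sides; only the level of the energy changes: the geometries are those of B3LYP-D3(BJ)/def2-SVP; electronic energies in the gas phase are used throughout. For this step the calculation gives a reaction energy of -30.6 kcal/mol at B3LYP-D3(BJ)/def2-SVP and of -29.7 kcal/mol at B3LYP-D3(BJ)/def2-TZVP, a shift of +0.9 kcal/mol. For this class (127 counted steps), the shift has a median of +1.1 kcal/mol, eight of ten from +0.5 kcal/mol to +1.8 kcal/mol; this step is among those counted and lies inside that span. For a further step in this class, add 1.1 kcal/mol to its reaction energy at B3LYP-D3(BJ)/def2-SVP to estimate the one at B3LYP-D3(BJ)/def2-TZVP, give or take 0.7 kcal/mol, that span's farthest reach from its median; the margin tells how well the one level can stand in for the other in this class, not how accurate either is. For this step the rule yields -30.6 kcal/mol plus 1.1 kcal/mol, that is -29.5 kcal/mol; the calculation at B3LYP-D3(BJ)/def2-TZVP has -29.7 kcal/mol, 0.2 kcal/mol away, inside the margin.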